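How high is the barrier of this step, when one saddle point can be quoted as so many different numbers?

Look at the drawing: `F[C:9]([CH:6]=[CH2:3])=[CH2:2].c1cncc(C[CH:7]=[O:1])c1>>F[C:9]1=[CH:6][CH2:3][C@H:7](Cc2cccnc2)[O:1][CH2:2]1`. Fluorine sits on C9, an inner carbon of the diene, and C2 and C3 are the methylene ends. C6 carries only a hydrogen. C7 is the aldehyde carbon, with O1 as its oxygen, and a methylene joins it to a pyridine ring. Two bonds form, C3-C7 and C2-O1. C7-O1 drops to a single bond, as do C3-C6 and C9-C2, while C6-C9 rises to a double bond. The product holds a six-membered ring with one oxygen in it.

The step drawn here, read from left to right, is a hetero-Diels-Alder reaction of a diene with a heterodienophile.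

From these structures the forecaster judged the diene to be close to an unactivated one, since fluorine would help a carbonyl partner only weakly. It reasoned that the carbon-oxygen pi bond of the aldehyde was strong and that the orbital gap to the diene was large. It concluded that the barrier should stand above those of all-carbon cases. The forecaster also expected the reaction to release energy, but less than an all-carbon analogue would.

Before any number, the convention: here the level is ωB97M-V/def2-TZVP//B3LYP-D3(BJ)/def2-SVP in the gas phase, energies are told in electronic energy and a barrier is measured from the separated molecules, save where something else is named. The calculation finds a barrier of 27.7 kcal/mol in electronic energy above the separated molecules at ωB97M-V/def2-TZVP//B3LYP-D3(BJ)/def2-SVP in the gas phase. The blind forecast of 31.0 kcal/mol for the barrier in electronic energy above the separated molecules at ωB97M-V/def2-TZVP//B3LYP-D3(BJ)/def2-SVP in the gas phase came out 3.3 kcal/mol too high.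

Now the kinds of energy. Zero-point energy is the vibrational energy that a molecule keeps even at absolute zero. With that term the saddle point stands at a barrier of 29.6 kcal/mol in electronic energy with zero-point energy above the separated molecules at ωB97M-V/def2-TZVP//B3LYP-D3(BJ)/def2-SVP in the gas phase. Enthalpy comes next, with a barrier of 28.6 kcal/mol in enthalpy above the separated molecules at ωB97M-V/def2-TZVP//B3LYP-D3(BJ)/def2-SVP in the gas phase. Passing to free energy brings a barrier of 43.6 kcal/mol in free energy (harmonic, 1 atm) above the separated molecules at ωB97M-V/def2-TZVP//B3LYP-D3(BJ)/def2-SVP in the gas phase. Treating the low modes differently leaves a barrier of 43.9 kcal/mol in free energy (low modes after Grimme, 1 atm) above the separated molecules at ωB97M-V/def2-TZVP//B3LYP-D3(BJ)/def2-SVP in the gas phase. A change of standard state then gives a barrier of 42.0 kcal/mol in free energy (low modes after Grimme, 1 M) above the separated molecules at ωB97M-V/def2-TZVP//B3LYP-D3(BJ)/def2-SVP in the gas phase. For the harmonic treatment, the same change gives a barrier of 41.7 kcal/mol in free energy (harmonic, 1 M) above the separated molecules at ωB97M-V/def2-TZVP//B3LYP-D3(BJ)/def2-SVP in the gas phase.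

Next, keep the structures and vary the method: with the saddle point and the minima on both sides kept as optimised at B3LYP-D3(BJ)/def2-SVP, the barrier in electronic energy above the separated molecules in the gas phase comes to 21.9 kcal/mol at B3LYP-D3(BJ)/def2-SVP, 21.0 kcal/mol at B3LYP-D3(BJ)/6-31G(d), 24.0 kcal/mol at M06-2X/6-31G(d), 22.3 kcal/mol at PBE0-D3(BJ)/def2-TZVP and 27.7 kcal/mol at ωB97M-V/def2-TZVP. Set against the level of the geometry, in electronic energy in the gas phase, the change from B3LYP-D3(BJ)/def2-SVP to B3LYP-D3(BJ)/6-31G(d)//B3LYP-D3(BJ)/def2-SVP moves the barrier, counted from the separated molecules, by 0.9 kcal/mol: the two values count as about the same. The second comparison runs alike: in electronic energy in the gas phase, the change from B3LYP-D3(BJ)/def2-SVP to M06-2X/6-31G(d)//B3LYP-D3(BJ)/def2-SVP raises the barrier, counted from the separated molecules, by 2.1 kcal/mol. The third one reads across to a triple-zeta basis: in electronic energy in the gas phase, the change from B3LYP-D3(BJ)/def2-SVP to PBE0-D3(BJ)/def2-TZVP//B3LYP-D3(BJ)/def2-SVP moves the barrier, counted from the separated molecules, by 0.4 kcal/mol: the two values count as about the same.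

Solvent comes last. Take toluene: going from the gas phase to a conductor-like polarizable continuum model of toluene at B3LYP-D3(BJ)/def2-SVP, in electronic energy, moves the barrier, counted from the separated molecules, by 0.5 kcal/mol: the two values count as about the same. The second model of it gives this: going from the gas phase to the SMD (solvation model based on density) continuum model of toluene at B3LYP-D3(BJ)/def2-SVP, in electronic energy, moves the barrier, counted from the separated molecules, by 0.7 kcal/mol: the two values count as about the same. Acetonitrile comes next: going from the gas phase to a conductor-like polarizable continuum model of acetonitrile at B3LYP-D3(BJ)/def2-SVP, in electronic energy, moves the barrier, counted from the separated molecules, by 0.9 kcal/mol: the two values count as about the same. Its second model remains: going from the gas phase to the SMD (solvation model based on density) continuum model of acetonitrile at B3LYP-D3(BJ)/def2-SVP, in electronic energy, moves the barrier, counted from the separated molecules, by 0.6 kcal/mol: the two values count as about the same.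

So where does the step lead? The path closes with a reaction energy of -23.4 kcal/mol in electronic energy between the minima at the two ends of the path at ωB97M-V/def2-TZVP//B3LYP-D3(BJ)/def2-SVP in the gas phase. It also has a reaction energy of -21.2 kcal/mol in electronic energy between the minima at the two ends of the path at B3LYP-D3(BJ)/def2-SVP in the gas phase. The two sides have a reaction energy of -27.6 kcal/mol in electronic energy between the separate, relaxed molecules of the two sides at ωB97M-V/def2-TZVP//B3LYP-D3(BJ)/def2-SVP in the gas phase. The blind forecast of -22.0 kcal/mol for the reaction energy in electronic energy between the separate, relaxed molecules of the two sides at ωB97M-V/def2-TZVP//B3LYP-D3(BJ)/def2-SVP in the gas phase came out 5.6 kcal/mol too high.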